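How high is the barrier of `C[N@@H+:8](c1ccccc1)[BH3-:3].C[CH:6]=[O:4]>>C[N:8](c1ccccc1)[BH2:3].C[CH2:6][OH:4]`, and what does its transition state look like?

The forecaster pictured H3 leaving B3 for C6 and H8 leaving N8 for O4 in one cyclic move. The step drawn here, read from left to right, is a transfer of two hydrogens from an amine borane to a carbonyl group. Partner A is `[BH3-:3][N@@H+:8](C)c1ccccc1`, which bears B3, H8, H3 and N8, and partner B is `C[CH:6]=[O:4]`, which bears O4 and C6. N8 bears a methyl group, a phenyl ring, H8 and B3, and B3 bears H3 and two other hydrogens. C6 carries a methyl group and a double bond to O4. By the drawing, H8-O4 and H3-C6 form, while H8-N8 and B3-H3 break.

The forecaster reasoned that the phenyl ring would pull electron density from N8. It reasoned that this should make H8 more acidic and its transfer easier, but that the same pull should make H3 less hydridic and its transfer harder. The methyl group on C6 was expected to lower the electrophilicity of the carbonyl carbon and add to the barrier. Bringing two molecules together should cost entropy, and the forecaster reasoned that the free-energy barrier should stand above the electronic one.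

For the geometry, the forecaster reasoned that H3 should be the more advanced of the two hydrogens. It reasoned that C6 would be the primary electrophilic site and that charge would build on O4 before H8 arrived. H8-N8 was expected to be only moderately stretched, and H8-O4 was expected to be still long. The forecaster concluded that the transition state would be central, neither clearly early nor clearly late.

For the energies that come next, the setting, unless another is named: free energy (low modes after Grimme, 1 M), ωB97M-V/def2-TZVP//B3LYP-D3(BJ)/def2-SVP, the gas phase, with a barrier measured from the separated molecules. The calculation locates a saddle point with a single imaginary frequency of 731i cm-1, and the path runs in one stage. With the saddle point and the minima on both sides kept as optimised at B3LYP-D3(BJ)/def2-SVP, the barrier in free energy (low modes after Grimme, 1 M) above the separated molecules in the gas phase comes to 9.0 kcal/mol at B3LYP-D3(BJ)/def2-SVP, 11.7 kcal/mol at B3LYP-D3(BJ)/6-31G(d), 14.0 kcal/mol at M06-2X/6-311+G(d,p), 14.7 kcal/mol at M06-2X/def2-TZVP and 16.4 kcal/mol at ωB97M-V/def2-TZVP. The blind forecast of 27.0 kcal/mol for the barrier in free energy (low modes after Grimme, 1 M) above the separated molecules at ωB97M-V/def2-TZVP//B3LYP-D3(BJ)/def2-SVP in the gas phase came out 10.6 kcal/mol too high. From one end of the step to the other, the computed balance is a -19.3 kcal/mol reaction energy at ωB97M-V/def2-TZVP//B3LYP-D3(BJ)/def2-SVP in the gas phase, in free energy (low modes after Grimme, 1 M), between the separate, relaxed molecules of the two sides. At the saddle point, the electronic distortion energy of partner B at B3LYP-D3(BJ)/def2-SVP in the gas phase, 15.5 kcal/mol, is smaller than that of partner A, 20.8 kcal/mol. Next comes an electronic interaction energy of -37.8 kcal/mol between the two distorted partners at the transition state at B3LYP-D3(BJ)/def2-SVP in the gas phase.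

The geometry comes in three parts. The path starts with H8-N8 measuring 1.03 Å at the reactant end of the path, and the transition state has H8-N8 measuring 1.15 Å at the transition state. The forecast of 1.18 Å for H8-N8 came out 0.03 Å too long, which counts as a hit. On the oxygen side the path ends with H8-O4 measuring 0.97 Å at the product end of the path, and the transition state has H8-O4 measuring 1.35 Å at the transition state. The forecast of 1.40 Å for H8-O4 came out 0.05 Å too long, which counts as a hit. For the other transferring hydrogen, the optimised structure has B3-H3 measuring 1.38 Å and H3-C6 measuring 1.37 Å.

That leaves the look of the transition state. Charges are IAO charges and bond orders are Wiberg bond orders in the IAO basis, at B3LYP-D3(BJ)/def2-SVP. Around H8 the optimised structure has an H8-N8 bond order of 0.58 at the transition state and an H8-O4 bond order of 0.30. Around H3 it has a B3-H3 bond order of 0.50 and an H3-C6 bond order of 0.44. Between the two molecules, partner A has given up 0.27 e of charge at the transition state. Measured against the full path, H8-N8 stands at 29% of its change in bond order at the transition state, and H8-O4 stands at 30% of its change in bond order. For the other transferring hydrogen, B3-H3 stands at 48% of its change in bond order, and H3-C6 stands at 46% of its change in bond order. Over the whole set, the four forming and breaking bonds have made 38% of their change in bond order on average. The blind forecast that the transition state would be central does not hold: this is an early transition state.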